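A forecaster had the drawn structures, the bonds that change, the level and the medium, and a boat arrangement of six atoms to reason about; every number of the calculation stayed hidden from it. The drawing it worked from is `CC(C)c1c[cH:10][cH:9][cH:3][c:1]1[O:4][CH2:5][CH:8]=[CH2:2]>>CC(C)C1=C[CH:10]=[CH:9][C@@H:3]([CH2:2][CH:8]=[CH2:5])[C:1]1=[O:4]`. As drawn, from left to right, this step is a Claisen-type [3,3]-sigmatropic rearrangement of an allyl vinyl or allyl aryl ether, sulfide or amine.

What can anyone read off this drawing? The reactant has a six-membered carbon ring. C1 carries the ether oxygen O4, and the isopropyl group stands on the ring carbon next to C1 on its other side, while C3 keeps a hydrogen. From O4 a three-carbon chain runs through C5 and C8 to the end carbon C2, with the double bond between C8 and C2. Two bonds are marked: C3-C2 forms and O4-C5 breaks. The product drawing asks for further changes. C1-O4 rises to a double bond, C5-C8 rises to a double bond, and C8-C2 drops to a single bond. In the ring, C9-C10 rises to a double bond, and C3 ends up with a hydrogen, the chain through C2, and single bonds to C1 and C9.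

What does the drawing leave open? It leaves open how high the barrier is, how long the two marked bonds are at the saddle point, and where on the path that saddle point stands.

The forecaster reasoned that the main cost would be the loss of the aromatic ring. The isopropyl group was expected to matter little for the barrier. The forecaster thought the boat arrangement would add to that cost through poorer orbital overlap. The forecaster guessed a single figure for that barrier.

The forecaster expected the breaking bond to be considerably stretched and the forming bond to be still long. It reasoned that the carbon-oxygen bond was the weaker one (mistakenly, as the product's new carbon-carbon bond is the weaker of the two) and that the dienone product was less stable than the aromatic reactant. It expected the breaking bond to be somewhat more advanced for that reason. The forecaster guessed one distance for each of the two bonds. The forecaster pictured the saddle point roughly midway along the path, central and neither clearly early nor clearly late.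

How high is the climb? One thing must be fixed before any figure: energies are given in electronic energy with zero-point energy at ωB97X-D/def2-SVP//B3LYP-D3(BJ)/def2-SVP in the gas phase and a barrier is counted from the reactant at its lowest located minimum, unless something else is named. The path computed for this step runs through the boat saddle point. In the calculation, keeping the structures of the saddle point and of the minima on both sides as B3LYP-D3(BJ)/def2-SVP gave them, the barrier in electronic energy with zero-point energy above the reactant at its lowest located minimum in the gas phase is 34.4 kcal/mol at B3LYP-D3(BJ)/def2-SVP, 42.6 kcal/mol at M06-2X/def2-TZVP, 41.4 kcal/mol at ωB97M-V/def2-TZVP, 39.6 kcal/mol at ωB97X-D/6-311+G(d,p) and 43.1 kcal/mol at ωB97X-D/def2-SVP. The blind forecast of 36.0 kcal/mol for the barrier in electronic energy with zero-point energy above the reactant at its lowest located minimum at ωB97X-D/def2-SVP//B3LYP-D3(BJ)/def2-SVP in the gas phase lies 7.1 kcal/mol under the calculated value.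

And what does the step cost from end to end? The calculation attaches a 7.4 kcal/mol reaction energy between the reactant and the product, each at its lowest located minimum, in electronic energy with zero-point energy at ωB97X-D/def2-SVP//B3LYP-D3(BJ)/def2-SVP in the gas phase to it.

How far has the old bond stretched at the top of the climb? The path carries an O4-C5 distance of 1.42 Å at the reactant end of the path and an O4-C5 distance of 2.22 Å at the transition state. The forecast of 2.05 Å for O4-C5 is 0.17 Å shorter than the calculated value.

And the new bond? The optimised structures have a C3-C2 distance of 1.57 Å at the product end of the path and a C3-C2 distance of 2.30 Å at the transition state. The forecast of 2.25 Å for C3-C2 is 0.05 Å shorter than the calculated value and counts as a hit.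

Distances alone leave the bonding unmeasured, so what do the electrons add? Here by bond order is meant the Wiberg bond order in the IAO basis, by charge the IAO charge, at B3LYP-D3(BJ)/def2-SVP. The two marked bonds stand at C3-C2 with a bond order of 0.32 at the transition state and O4-C5 with a bond order of 0.25. Along the oxygen and the chain the saddle point has C1-O4 with a bond order of 1.46, C5-C8 with a bond order of 1.53 and C8-C2 with a bond order of 1.44. Inside the carbon ring come C3-C1 with a bond order of 1.18, C3-C9 with a bond order of 1.28 and C9-C10 with a bond order of 1.56.

Has charge shifted along the way? The oxygen end of the breaking bond shows a charge of -0.34 e on O4 at the reactant end of the path and a charge of -0.47 e on O4 at the transition state. Its carbon end shows a charge of -0.04 e on C5 at the reactant end of the path and a charge of -0.17 e on C5 at the transition state.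

How far along is each marked bond? C3-C2 has covered 34% of the way to its product bond order, and O4-C5 has covered 74% of the way to its product bond order. O4-C5 is further along than C3-C2 at the transition state. The two forming and breaking bonds have made 54% of their change in bond order on average at the transition state, with a synchronicity of 0.63 at the transition state. The path runs in one stage.

Where on the path does that place the saddle point? The blind forecast that the transition state would be central holds: this is a central transition state.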